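`CS[C:5](=[S:8])[O:7][C@H:2](C(C)=O)[CH2:3]c1ccccc1`

Which of the bonds H3-S8, H3-C3 and C2-O7 have to be made, and which broken, in `CS[C:5](=[S:8])[O:7][C@H:2](C(C)=O)[CH2:3]c1ccccc1>>CS[C:5]([SH:8])=[O:7].CC(=O)/[CH:2]=[CH:3]\c1ccccc1`?

The step drawn here, read from left to right, is a Chugaev elimination.

H3-S8 forms, while H3-C3 and C2-O7 break. H3 passes from C3 to S8, and O7 leaves C2 while it stays bonded to C5.

What stands on the left? One molecule, a xanthate ester. C5 is its thiocarbonyl carbon, double-bonded to S8, single-bonded to O7, and carrying a methylsulfanyl group. O7 links C5 to C2, a stereocentre as drawn, which bears a hydrogen and an acetyl group besides C3. C3 is a methylene carbon: it holds H3, a second hydrogen and a phenyl group.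

What stands on the right? Two molecules. One is built on C5, with O7 as its carbonyl oxygen and S8 as a thiol sulfur holding the former H3. The other is an enone, with the acetyl group on C2 and the phenyl group on C3, the two drawn on the same side of the double bond.

Which bonds between heavy atoms change their drawn order? C3-C2 rises to a double bond, O7-C5 rises to a double bond, and C5-S8 drops to a single bond.

What shape do the reacting atoms take at the transition state? H3, C3, C2, O7, C5 and S8 form a ring of six atoms. It is s-cis: the oxygen of the non-reacting carbonyl group on C2 lies on the same side of its bond to C2 as the forming double bond C3-C2.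

Electronic energies in the gas phase are used throughout; only the level of the energy changes: the geometries are those of B3LYP-D3(BJ)/def2-SVP; by reaction energy is meant the difference between the separate, relaxed molecules of the two sides.

This step's reaction energy reads 14.3 kcal/mol at B3LYP-D3(BJ)/def2-SVP and 9.4 kcal/mol at B3LYP-D3(BJ)/def2-TZVP: a shift of -4.9 kcal/mol.

Over 148 counted steps of this class, shifts run from -7.3 kcal/mol to -5.0 kcal/mol in eight cases of ten, with a median of -5.9 kcal/mol; among those counted, this step lies over that span.

For a further step in this class, the estimate of the reaction energy at B3LYP-D3(BJ)/def2-TZVP is the value at B3LYP-D3(BJ)/def2-SVP less 5.9 kcal/mol; the margin is 1.4 kcal/mol (how far the span above reaches from its median); the margin is on the shift between the two levels alone, not on how accurate either level is.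

This step by the rule: 14.3 kcal/mol less 5.9 kcal/mol comes to 8.4 kcal/mol; the value computed at B3LYP-D3(BJ)/def2-TZVP is 9.4 kcal/mol; 1.0 kcal/mol apart, inside the margin; a step beyond the span's end nearer the median can still lie inside the margin, which is the span's longer side.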